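You asked me this: take `CO[C:5]([C:4](C)=[CH2:7])=[CH2:3].FC(F)C[CH:1]=[O:8]>>CO[C:5]1=[C:4](C)[CH2:7][O:8][C@H:1](CC(F)F)[CH2:3]1`, change the group on C5 from methoxy to ethyl, chloro or fluoro, and tell me how high each barrier is and what else changes along with it.

Let us start with the bonds that have to be made, and take it slowly. Two bonds form in every member: C3-C1 and C7-O8. C3 is one end of the diene and C1 is the carbonyl carbon of the aldehyde `[O:8]=[CH:1]CC(F)F`. C7 is the other end of the diene and O8 is the carbonyl oxygen. Nothing comes apart: atoms that were joined stay joined, and what changes among them is the drawn order of their bonds. C1-O8 drops to a single bond. C3-C5 drops to a single bond. C4-C7 drops to a single bond too. C5-C4 rises to a double bond. Count the atoms around the path and you get the ring: at the transition state of all four members, the reacting atoms C1, O8, C7, C4, C5 and C3 form a ring of six atoms. In the methoxy member, the drawn product is `CO[C:5]1=[C:4](C)[CH2:7][O:8][C@H:1](CC(F)F)[CH2:3]1`, a ring holding one oxygen and with its double bond between C5 and C4.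

Now look at what differs. The aldehyde is the same throughout, and C4 carries a methyl group in every diene. The four dienes are `[CH2:7]=[C:4](C)[C:5](=[CH2:3])OC` for the methoxy member, `[CH2:7]=[C:4](C)[C:5](=[CH2:3])CC` for the ethyl member, `[CH2:7]=[C:4](C)[C:5](=[CH2:3])Cl` for the chloro member and `[CH2:7]=[C:4](C)[C:5](=[CH2:3])F` for the fluoro member. The group that varies therefore stands on a reacting atom, on C5, inside the ring being made. C5 is bonded directly to C3, and it lies two bonds from C7, through C4. Sort the members by the atom attached to C5: oxygen in the methoxy member, carbon in the ethyl member, and a halogen in the chloro and fluoro members.

That leaves several questions open. How high are the barriers? How much energy separates the two sides of the reaction in each member? And what do the transition states look like from member to member?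

For the heights we need a convention: unless something else is named, an energy here is an electronic energy at ωB97M-V/def2-TZVP on geometries from B3LYP-D3(BJ)/def2-SVP in the gas phase and a barrier is counted from the separated molecules. Let us put the oxygen and the carbon on C5 side by side. In the calculation, the barrier in electronic energy above the separated molecules at ωB97M-V/def2-TZVP//B3LYP-D3(BJ)/def2-SVP in the gas phase for the ethyl member, 24.0 kcal/mol, is higher than that for the methoxy member, 20.6 kcal/mol. Now the two halogens. Here the computed result is that the barrier in electronic energy above the separated molecules at ωB97M-V/def2-TZVP//B3LYP-D3(BJ)/def2-SVP in the gas phase for the chloro member, 22.6 kcal/mol, and that for the fluoro member, 23.6 kcal/mol, are about the same. Over all four members the barriers cover a range of 3.4 kcal/mol between the lowest and the highest value of the barrier in electronic energy above the separated molecules at ωB97M-V/def2-TZVP//B3LYP-D3(BJ)/def2-SVP in the gas phase in the series.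

Which other quantity changes from member to member? Take one at a time, and begin with the energy between the two ends of the drawn reaction. Comparing the separate molecules of each side, in rising order of the reaction energy in electronic energy between the separate, relaxed molecules of the two sides at ωB97M-V/def2-TZVP//B3LYP-D3(BJ)/def2-SVP in the gas phase: the chloro member, -32.9 kcal/mol; the ethyl member, -31.5 kcal/mol, and the fluoro member, -30.7 kcal/mol, about the same; the methoxy member, -27.6 kcal/mol.

Next come the bonds themselves and the charges on the atoms, and for these we need to say what the measures are: the charges are IAO charges and the bond orders are of Wiberg's kind, in the IAO basis, at B3LYP-D3(BJ)/def2-SVP.

How far have the two new bonds come at the saddle point? For the members with oxygen and carbon on C5, on average the two forming bonds stand at 41% of their change in bond order at the transition state of the methoxy member, and on average the two forming bonds stand at 41% of their change in bond order at the transition state of the ethyl member. For the halogen pair, on average the two forming bonds stand at 40% of their change in bond order at the transition state of the chloro member, and on average the two forming bonds stand at 42% of their change in bond order at the transition state of the fluoro member.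

Where on the path does each saddle point lie? The transition state of the methoxy member is central, and the transition state of the ethyl member is central. The transition state of the chloro member is early, and the transition state of the fluoro member is central.

Which of the two new bonds has come further in each case? At the transition state of the methoxy member, C7-O8 is less advanced than C3-C1, and at the transition state of the ethyl member, C7-O8 is less advanced than C3-C1. At the transition state of the chloro member, C3-C1 is further along than C7-O8.

How evenly do the two bonds change? For the oxygen and carbon cases the optimised structures give a synchronicity of 0.63 at the transition state of the methoxy member and a synchronicity of 0.75 at the transition state of the ethyl member. Beside these stand a synchronicity of 0.79 at the transition state of the chloro member and a synchronicity of 0.83 at the transition state of the fluoro member.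

Last, the charges, and here the members are the contrast. Look again at the drawing: C3 is bonded directly to C5, and it is the carbon that forms the new bond to C1. What does it carry at the saddle point? In rising order of the charge on C3 at the transition state: the fluoro member, -0.34 e, and the methoxy member, -0.34 e, about the same; the chloro member, -0.30 e, and the ethyl member, -0.29 e, about the same.

Now go round the drawn product ring from C5 in either direction. Three bonds along, you reach O8. What charge does that atom carry in each member? The calculation puts -0.51 e on O8 at the transition state of the methoxy member and -0.48 e on O8 at the transition state of the ethyl member. The two halogen members have -0.46 e on O8 at the transition state of the chloro member and -0.46 e on O8 at the transition state of the fluoro member.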